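Which bonds have to be made and broken in this step, and between which atoms?

Start from the drawing: `Cl/[CH:9]=[CH:4]/[CH:3]=[CH2:5].COC(=O)[C:7](Cl)=[CH2:2]>>COC(=O)[C@@:7]1(Cl)[CH2:5][CH:3]=[CH:4][C@@H:9](Cl)[CH2:2]1`.

The step drawn here, read from left to right, is a Diels-Alder reaction.

Two bonds have to be made, C5-C7 and C9-C2, and neither exists on the left-hand side. No bonded pair of atoms comes apart entirely; what is lost is the second bond of three double bonds. C5-C3, C4-C9 and C7-C2 each drop to a single bond, and C3-C4 rises to a double bond.

Now the molecules. The diene `[CH2:5]=[CH:3]/[CH:4]=[CH:9]/Cl` is a chain of four carbons with a methylene end at C5 and a chlorine on C9, and its C4-C9 double bond is drawn trans. The dienophile `[CH2:2]=[C:7](Cl)C(=O)OC` carries a chlorine and the methoxycarbonyl group on C7, and C2 is its methylene end. The new bond C5-C7 joins the methylene end of the diene to the substituted carbon of the dienophile. The new bond C9-C2 joins the chlorine-bearing end of the diene to the methylene end of the dienophile. On the right, `COC(=O)[C@@:7]1(Cl)[CH2:5][CH:3]=[CH:4][C@@H:9](Cl)[CH2:2]1` is one ring of six carbons, in the order C7, C5, C3, C4, C9, C2. C2 stands between the two chlorine-bearing carbons, and C7 and C9 are both drawn with a defined configuration.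

The geometries come from B3LYP-D3(BJ)/def2-SVP and stay the same at both levels; all energies are electronic energies in the gas phase; by reaction energy is meant the difference between the separate, relaxed molecules of the two sides. This step's reaction energy is -46.5 kcal/mol at M06-2X/def2-TZVP and -49.3 kcal/mol at ωB97M-V/def2-TZVP: a shift of -2.8 kcal/mol. Among the 4,069 steps counted for this class, the shift has its median at -2.7 kcal/mol; -4.1 kcal/mol to -1.8 kcal/mol holds eight of ten; among those counted, this step lies inside that span. With a further step of this class in hand, the reaction energy at ωB97M-V/def2-TZVP is estimated as the one at M06-2X/def2-TZVP less 2.7 kcal/mol, give or take 1.4 kcal/mol, as far as that span reaches from the median; the margin is on the shift between the two levels alone, not on how accurate either level is. For this step the rule yields -46.5 kcal/mol less 2.7 kcal/mol, that is -49.2 kcal/mol; at ωB97M-V/def2-TZVP the calculation gives -49.3 kcal/mol; the difference, 0.1 kcal/mol, is inside the margin.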